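A: Start at the reactant end, with every bond still as drawn. The molecule is `[H]/N=[CH:3]/[O:8]N(C)/[N:2]=[N:9]\[H]`. O8 carries the formimidoyl carbon C3 on one side and the methyl-bearing nitrogen on the other. That nitrogen is also bonded to N2, and N2 is doubly bonded to N9.

B: And the product?

A: It is `[H]/N=[CH:3]/[N+:2](N(C)[O-:8])=[N:9]/[H]`. C3 now stands on N2, which is drawn with a positive formal charge, and O8 is left on the methyl-bearing nitrogen with a negative one. C3-N2 forms and C3-O8 breaks. The carbon moves from the oxygen to the nitrogen two atoms along.

B: Then the reacting atoms are C3, O8, the methyl-bearing nitrogen and N2. Which ring does that make at the saddle point?

A: A ring of four atoms, as the calculation has it.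

B: Then I have three questions. Where on the path does the transition state lie? Does C3 let go of O8 while it takes hold of N2, or does one event wait for the other? And how high is the climb?

A: Two conventions before any number. On energies: unless something else is named, an energy here is an electronic energy at B3LYP-D3(BJ)/def2-SVP in the gas phase, and a barrier is counted from the minimum at the reactant end of the path. On bonding: by bond order is meant the Wiberg bond order in the IAO basis.

B: Good. Take me to the start of the stretch. Where do C3, N2 and O8 stand there?

A: In the computed path, at 1% of the stretch of the path in which the bonds change the electronic energy at B3LYP-D3(BJ)/def2-SVP in the gas phase is 11.4 kcal/mol above the minimum at the reactant end of the path, with C3-N2 at 2.37 Å (bond order 0.04), C3-O8 at 1.39 Å (0.94).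

B: Now the position of the saddle point.

A: For that, the transition state lies at 59% of the stretch of the path in which the bonds change.

B: I want to see the carbon at that very place, between its two partners.

A: There, at 59% of the stretch of the path in which the bonds change the electronic energy at B3LYP-D3(BJ)/def2-SVP in the gas phase is 46.5 kcal/mol above the minimum at the reactant end of the path, with C3-N2 at 1.79 Å (bond order 0.50), C3-O8 at 1.81 Å (0.46).

B: Both distances and both bond orders are on view, and I leave them as they are. What does the calculation say about the sequence of the two events?

A: As for the sequence, along the path C3-O8 and C3-N2 change together.

B: Look beyond the saddle point, then. What do the old contact to O8 and the new one to N2 look like on the product side?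

A: On that side, at 75% of the stretch of the path in which the bonds change the electronic energy at B3LYP-D3(BJ)/def2-SVP in the gas phase is 38.2 kcal/mol above the minimum at the reactant end of the path, with C3-N2 at 1.61 Å (bond order 0.76), C3-O8 at 2.03 Å (0.20).

B: That leaves the height. What is the climb at the level of the geometry?

A: The optimised saddle point gives a 46.5 kcal/mol barrier in electronic energy above the minimum at the reactant end of the path at B3LYP-D3(BJ)/def2-SVP in the gas phase.

B: And with the second functional on the same geometries?

A: The single-point energies give a 51.3 kcal/mol barrier in electronic energy above the minimum at the reactant end of the path at ωB97M-V/def2-TZVP//B3LYP-D3(BJ)/def2-SVP in the gas phase.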